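The step as drawn is `C[C-:9]([N+:6](C1OCCO1)=[CH2:10])[CH:8]=[C:7](C)[CH3:1]>>C/[C:9]([N:6](C1OCCO1)[CH3:10])=[CH:8]/[C:7](C)=[CH2:1]`. H1 stands on C1, one of the two methyl groups on C7. C7 is doubly bonded to C8, and C8 joins it to C9, which carries the remaining methyl group and a formal negative charge. C9 is bonded to N6, which has a formal positive charge and is doubly bonded to the methylene carbon C10. The third substituent on the nitrogen is a saturated ring of five atoms, two of them oxygen, attached through the carbon between the two oxygens.

As drawn, from left to right, this step is a [1,6] shift of hydrogen from a methyl group, cis to the dipole on the far carbon of the vinyl group, to the methylene end of a vinyl azomethine ylide, giving an N-methyl-1-aminodiene.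

The H1-C1 bond breaks and the H1-C10 bond forms. In the drawn product, C1-C7 rises to a double bond and C8-C9 rises to a double bond, while C7-C8 drops to a single bond and N6-C10 drops to a single bond.

The saddle point and the minima on both sides were optimised at B3LYP-D3(BJ)/def2-SVP, and every other level here is a single-point energy on those structures. How high is the barrier to this hydrogen transfer, and how far does the number differ from level to level? What reaction energy belongs to each level?

A word on convention: the setting, unless another is named: electronic energy, B3LYP-D3(BJ)/def2-SVP, the gas phase, with a barrier measured from the reactant at its lowest located minimum. The calculation at the geometry's own level gives a barrier that comes to 2.5 kcal/mol above the reactant at its lowest located minimum, in electronic energy at B3LYP-D3(BJ)/def2-SVP in the gas phase. Changing the basis set alone brings a barrier that comes to 4.9 kcal/mol above the reactant at its lowest located minimum, in electronic energy at B3LYP-D3(BJ)/def2-TZVP//B3LYP-D3(BJ)/def2-SVP in the gas phase. Changing the functional on the original basis set brings a barrier that comes to 2.4 kcal/mol above the reactant at its lowest located minimum, in electronic energy at ωB97X-D/def2-SVP//B3LYP-D3(BJ)/def2-SVP in the gas phase. That second functional in a third basis set brings a barrier that comes to 4.2 kcal/mol above the reactant at its lowest located minimum, in electronic energy at ωB97X-D/6-311+G(d,p)//B3LYP-D3(BJ)/def2-SVP in the gas phase. A third functional in that same basis set brings a barrier that comes to 5.7 kcal/mol above the reactant at its lowest located minimum, in electronic energy at M06-2X/6-311+G(d,p)//B3LYP-D3(BJ)/def2-SVP in the gas phase.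

Now the reaction energies, in the same order. The geometry's own level yields a reaction energy that comes to -28.7 kcal/mol between the reactant and the product, each at its lowest located minimum, in electronic energy at B3LYP-D3(BJ)/def2-SVP in the gas phase. The second entry is a reaction energy that comes to -28.2 kcal/mol between the reactant and the product, each at its lowest located minimum, in electronic energy at B3LYP-D3(BJ)/def2-TZVP//B3LYP-D3(BJ)/def2-SVP in the gas phase. Next stands a reaction energy that comes to -32.3 kcal/mol between the reactant and the product, each at its lowest located minimum, in electronic energy at ωB97X-D/def2-SVP//B3LYP-D3(BJ)/def2-SVP in the gas phase. Then comes a reaction energy that comes to -32.4 kcal/mol between the reactant and the product, each at its lowest located minimum, in electronic energy at ωB97X-D/6-311+G(d,p)//B3LYP-D3(BJ)/def2-SVP in the gas phase. The series closes with a reaction energy that comes to -31.4 kcal/mol between the reactant and the product, each at its lowest located minimum, in electronic energy at M06-2X/6-311+G(d,p)//B3LYP-D3(BJ)/def2-SVP in the gas phase.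

What separates each barrier from the one at the geometry's own level? Within one functional, from B3LYP-D3(BJ)/def2-SVP to B3LYP-D3(BJ)/def2-TZVP//B3LYP-D3(BJ)/def2-SVP the barrier, counted from the reactant at its lowest located minimum, rises by 2.4 kcal/mol; both barriers are in electronic energy in the gas phase. On changing the functional and keeping the basis set, from B3LYP-D3(BJ)/def2-SVP to ωB97X-D/def2-SVP//B3LYP-D3(BJ)/def2-SVP the barrier, counted from the reactant at its lowest located minimum, moves by 0.1 kcal/mol: the two values count as about the same; both barriers are in electronic energy in the gas phase. With that second functional in the third basis set, from B3LYP-D3(BJ)/def2-SVP to ωB97X-D/6-311+G(d,p)//B3LYP-D3(BJ)/def2-SVP the barrier, counted from the reactant at its lowest located minimum, rises by 1.7 kcal/mol; both barriers are in electronic energy in the gas phase. For the third functional, from B3LYP-D3(BJ)/def2-SVP to M06-2X/6-311+G(d,p)//B3LYP-D3(BJ)/def2-SVP the barrier, counted from the reactant at its lowest located minimum, rises by 3.2 kcal/mol; both barriers are in electronic energy in the gas phase.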